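`CCC(=O)[N-:4][N+:7](C)=[CH2:1].c1coc([C:8]#[CH:2])c1>>CCC(=O)[N:4]1[N:7](C)[CH2:1][CH:2]=[C:8]1c1ccco1`

`CCC(=O)[N-:4][N+:7](C)=[CH2:1].FC(F)[C:8]#[CH:2]>>CCC(=O)[N:4]1[N:7](C)[CH2:1][CH:2]=[C:8]1C(F)F`

Read from left to right, both reactions drawn here are of one class: each is a 1,3-dipolar cycloaddition of an azomethine imine to an alkyne.

Both the 2-furyl member and the difluoromethyl member start from one azomethine imine, `[CH2:1]=[N+:7](C)[N-:4]C(=O)CC`. Its three-atom unit runs from the methylene carbon C1 through N7, which carries a methyl group and the formal positive charge, to N4, which carries a propanoyl group and the formal negative charge. The partner in each reaction is a terminal alkyne, with a hydrogen on C2 and a substituent on C8. Two bonds form in both reactions: C1-C2 and N4-C8. C1-N7, double in the azomethine imine, drops to a single bond, and C2-C8, triple in the alkyne, is a double bond in the product. No pair of atoms comes apart. The one group that is changed stands directly on C8, an atom that gains a bond. In the 2-furyl member this group is a furan ring, joined through the ring carbon next to its oxygen atom; in the difluoromethyl member it is a single carbon bearing two fluorine atoms and one hydrogen. Each product, `CCC(=O)[N:4]1[C:8](c2ccco2)=[CH:2][CH2:1][N:7]1C` for the 2-furyl member and `CCC(=O)[N:4]1[C:8](C(F)F)=[CH:2][CH2:1][N:7]1C` for the difluoromethyl member, is neutral and holds a five-membered ring of two adjacent nitrogen atoms and three carbon atoms. In that ring, C8 stands between N4 and C2 and still bears the changed group.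

Both members' barriers are counted from the separated molecules; one set of geometries, from the gas phase, serves both media; the numbers compared are electronic energies at B3LYP-D3(BJ)/def2-SVP; no lower barrier is named where the two lie within 1.0 kcal/mol.

In the gas phase one finds a barrier of 5.8 kcal/mol for the 2-furyl member and of 3.8 kcal/mol for the difluoromethyl member; the gap is 2.0 kcal/mol, and the lower barrier is the difluoromethyl member's.

In a conductor-like polarizable continuum model of acetonitrile the calculation gives 7.5 kcal/mol for the 2-furyl member and 6.1 kcal/mol for the difluoromethyl member; the difluoromethyl member's is the lower by 1.4 kcal/mol.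

From the gas phase to the conductor-like model of acetonitrile the 2-furyl member's barrier moves by +1.7 kcal/mol and the difluoromethyl member's by +2.3 kcal/mol: the gap (the difluoromethyl member's barrier less the 2-furyl member's) goes from -2.0 kcal/mol to -1.4 kcal/mol and so moves by 0.6 kcal/mol.

Across 150 counted pairs of 171 reactions in this class, the same change of medium moves a barrier by 3.3 kcal/mol in the median and a pair's gap by 0.6 kcal/mol, sizes without sign; eight of ten gaps move by 1.2 kcal/mol or less; where the gap is called in the gas phase, in 104 pairs, the order holds in the conductor-like model of acetonitrile in 83, turns in none and is too close to call in 21; this pair is among those counted.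

Turning to a further pair of the class, the gap in the gas phase carries over to the conductor-like model of acetonitrile as it is, within 1.2 kcal/mol in eight cases of ten; against a gap's 0.6 kcal/mol, a barrier's own median move is 3.3 kcal/mol: twice as much or more; what is counted is what the change of medium does to a pair's gap, not the error of the continuum model.

Here the gap moves by 0.6 kcal/mol, which is within the allowance of 1.2 kcal/mol; the difluoromethyl member has the lower barrier in the gas phase and in the conductor-like model of acetonitrile alike: the order holds.

How often such an estimate holds was counted on some computed cases of the class; for further cases it may hold less often.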